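`CC(C)[C:7]#[N+:1][O-:9].C[C:6](Br)=[CH2:8]>>CC(C)[C:7]1=[N:1][O:9][CH2:8][C@@:6]1(C)Br`

`CC(C)[C:7]#[N+:1][O-:9].C[C:6](F)=[CH2:8]>>CC(C)[C:7]1=[N:1][O:9][CH2:8][C@:6]1(C)F`

One class holds both reactions shown: taken from left to right as drawn, either one is a 1,3-dipolar cycloaddition of a nitrile oxide to an alkene.

One swap separates the two: the bromo member carries bromine on C6, the fluoro member carries fluorine there. Left-hand side, both cases: two separate molecules. One is the nitrile oxide, with an isopropyl group on C7, C7 triple-bonded to N1, and O9 on N1; N1 has a formal plus charge and O9 a formal minus charge. The other is the alkene, with C6 double-bonded to the methylene end C8, and with a methyl group and the halogen on C6. Right-hand side, both cases: one molecule, a five-membered ring of C7, N1, O9, C8 and C6, with the formal charges gone. Two bonds are new: C7-C6 and O9-C8. C6-C8 drops to a single bond. C7-N1 is drawn triple on the left and double on the right. The changed group sits directly on C6, an atom whose bonds change, on both sides: on the left it is on a doubly bonded alkene carbon, and on the right on a ring carbon bonded to C7 and C8.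

What is compared throughout is the electronic reaction energy in the gas phase; structures are not part of the comparison: reactants and products are those optimised at B3LYP-D3(BJ)/def2-SVP for both levels; two reaction energies within 1.0 kcal/mol of each other are too close to call; otherwise the more negative one is named as the lower; right-hand side less left-hand side, taken between the separate, relaxed molecules of the two sides: that is either member's reaction energy.

The reaction energies at B3LYP-D3(BJ)/def2-SVP are -42.5 kcal/mol (the bromo member) and -39.3 kcal/mol (the fluoro member): the bromo member is lower in reaction energy by 3.2 kcal/mol.

The bromo member's reaction energy at ωB97M-V/def2-TZVP amounts to -47.3 kcal/mol, the fluoro member's to -45.4 kcal/mol; the difference comes to 1.9 kcal/mol, and the lower value belongs to the bromo member.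

The difference, the fluoro member's reaction energy less the bromo member's, is what a formal exchange would cost or give: the fluoro member's reaction forwards together with the bromo member's backwards.

The step from B3LYP-D3(BJ)/def2-SVP to ωB97M-V/def2-TZVP changes the reaction energy of the bromo member by -4.8 kcal/mol and that of the fluoro member by -6.1 kcal/mol; the difference reads +3.2 kcal/mol at B3LYP-D3(BJ)/def2-SVP and +1.9 kcal/mol at ωB97M-V/def2-TZVP and so changes by 1.3 kcal/mol.

The count for this class covers 865 pairs built from 961 reactions: one reaction energy shifts by 7.1 kcal/mol and a pair's difference by 0.5 kcal/mol (median sizes); in eight pairs out of ten the difference changes by 1.1 kcal/mol at most; ranking is possible at B3LYP-D3(BJ)/def2-SVP for 624 pairs: at ωB97M-V/def2-TZVP the ranking comes out the same in 542, opposite in none, too close to call in 82; this pair is part of that count.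

Looking ahead to the next pair of this class, no correction is applied: the difference at B3LYP-D3(BJ)/def2-SVP is taken over at ωB97M-V/def2-TZVP, and eight times out of ten that misses by 1.1 kcal/mol or less; of the 624 ranked pairs the ranking survives in 542; one reaction energy alone shifts by 7.1 kcal/mol in the median, at least double the 0.5 kcal/mol of a difference; agreement between the two settings is counted; the accuracy of either level is a separate matter.

For this pair the rule is off by 1.3 kcal/mol, a miss outside the 1.1 kcal/mol that covers eight pairs in ten; the ranking is the same both times: the bromo member lies lower at B3LYP-D3(BJ)/def2-SVP and at ωB97M-V/def2-TZVP.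

How often such an estimate holds was counted on some computed cases of the class; for further cases it may hold less often.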